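`[BH3-:4][NH3+:9].COC[N:7]=[C:6](C)C>>[BH2:4][NH2:9].COC[NH:7][CH:6](C)C`

`[BH3-:4][NH3+:9].C[C:6](C)=[N:7]c1cccc(F)c1>>[BH2:4][NH2:9].C[CH:6](C)[NH:7]c1cccc(F)c1`

As drawn, from left to right, either reaction is a transfer of two hydrogens from an amine borane to an imine.

One thing differs between the two imines: the group on N7, which is a methoxymethyl group in the methoxymethyl member and a 3-fluorophenyl group in the 3-fluorophenyl member. N7 is one of the reacting atoms, so the changed group sits directly on an atom that gets a new bond. In the methoxymethyl member, N7 is bonded to a methylene carbon, and that carbon carries the oxygen of a methyl ether. In the 3-fluorophenyl member, N7 is bonded to a ring carbon, with fluorine at the meta position of the ring. The rest is shared. Both imines have a double bond between N7 and C6, and C6 carries two methyl groups. The other reactant in both is the amine borane `[BH3-:4][NH3+:9]`, with B4 bonded to N9, a formal negative charge on B4 and a formal positive charge on N9. The bond changes are the same in both members: H9-N9 and B4-H4 break, H9-N7 and H4-C6 form, and C6-N7 drops to a single bond. One product of both is `[BH2:4][NH2:9]`, where B4 and N9 each keep two hydrogens. The other is a secondary amine, `COCNC(C)C` in the methoxymethyl member and `CC(C)Nc1cccc(F)c1` in the 3-fluorophenyl member.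

Either member's barrier starts from the separated molecules; the energies at both levels rest on the geometries optimised at B3LYP-D3(BJ)/def2-SVP; the barriers are given in electronic energy, in the gas phase; gaps of 1.0 kcal/mol or less are left uncalled.

At B3LYP-D3(BJ)/def2-SVP the calculation gives 3.1 kcal/mol for the methoxymethyl member and 5.3 kcal/mol for the 3-fluorophenyl member; the gap is 2.2 kcal/mol, and the lower barrier is the methoxymethyl member's.

The methoxymethyl member comes to a barrier of 8.1 kcal/mol at B3LYP-D3(BJ)/def2-TZVP, the 3-fluorophenyl member to one of 10.2 kcal/mol: the methoxymethyl member has the lower barrier, by 2.1 kcal/mol.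

Between B3LYP-D3(BJ)/def2-SVP and B3LYP-D3(BJ)/def2-TZVP the two barriers move by +5.0 kcal/mol (the methoxymethyl member) and +4.9 kcal/mol (the 3-fluorophenyl member): the gap (the 3-fluorophenyl member's barrier less the methoxymethyl member's) goes from +2.2 kcal/mol to +2.1 kcal/mol and so moves by 0.1 kcal/mol.

Among 77 counted pairs that 79 reactions of the class form, the median size of a barrier's move is 4.7 kcal/mol, that of a gap's move 0.4 kcal/mol; 0.9 kcal/mol or less is the move of eight gaps in ten; where the gap is called at B3LYP-D3(BJ)/def2-SVP, in 45 pairs, the order holds at B3LYP-D3(BJ)/def2-TZVP in 36, turns in none and is too close to call in 9; the count takes in this pair too.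

Where a further pair of the class comes in, what the gap is at B3LYP-D3(BJ)/def2-SVP serves as the estimate at B3LYP-D3(BJ)/def2-TZVP, and eight of ten stay within 0.9 kcal/mol of that; a single barrier is another matter: its median move, 4.7 kcal/mol, is at least twice the gap's, 0.4 kcal/mol; these numbers leave aside how near either level comes to the truth.

This pair's own move of the gap, 0.1 kcal/mol, lies within the 0.9 kcal/mol that covers eight cases of ten; the pair's order holds: the methoxymethyl member has the lower barrier at B3LYP-D3(BJ)/def2-SVP and at B3LYP-D3(BJ)/def2-TZVP.

How often such an estimate holds was counted on some computed cases of the class; for further cases it may hold less often.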